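What can be read off the drawings before any energy is known? In `C[C:1]#[N+:5][O-:2]` the carbon C1 bears a methyl group and is tied through N5 to the negatively charged O2. In `O=C1C=CC(=O)[CH:3]=[C:9]1Cl` the carbon C9 bears chlorine, C3 bears a hydrogen, and each of them sits next to a carbonyl group of the six-membered ring. C1-C9 forms and O2-C3 forms. C9-C3 drops to a single bond, and C1-N5 drops from a triple to a double bond. The outcome is `CC1=NO[C@H]2C(=O)C=CC(=O)[C@@]12Cl`, and the reacting atoms close a ring of five atoms at the saddle point.

How high should the climb be? The forecaster reasoned that the two carbonyl groups and the chlorine make the double bond electron poor, so that the barrier should be low. It reasoned that putting the methyl-bearing carbon on the chlorinated carbon should cost something extra. For the reaction energy the forecaster expected a strongly exothermic step, since two pi bonds would be traded for two sigma bonds. It thought that lost enone conjugation, the new quaternary carbon and the ring fusion would trim the release.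

A number needs its convention: barriers are counted from the separated molecules; unless something else is named they are given in electronic energy, in the gas phase, at ωB97M-V/def2-TZVP//B3LYP-D3(BJ)/def2-SVP. For this saddle point the calculation finds a barrier of 10.4 kcal/mol in electronic energy above the separated molecules at ωB97M-V/def2-TZVP//B3LYP-D3(BJ)/def2-SVP in the gas phase. On the height, the blind forecast of 11.5 kcal/mol for the barrier in electronic energy above the separated molecules at ωB97M-V/def2-TZVP//B3LYP-D3(BJ)/def2-SVP in the gas phase lies 1.1 kcal/mol over the calculated value and counts as a hit. The product side closes with a reaction energy in electronic energy between the separate, relaxed molecules of the two sides at ωB97M-V/def2-TZVP//B3LYP-D3(BJ)/def2-SVP in the gas phase that comes to -38.5 kcal/mol. The blind forecast of -38.0 kcal/mol for the reaction energy in electronic energy between the separate, relaxed molecules of the two sides at ωB97M-V/def2-TZVP//B3LYP-D3(BJ)/def2-SVP in the gas phase lies 0.5 kcal/mol over the calculated value and counts as a hit.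

What does the kind of energy do to the figure? As to vibrations at rest, going from electronic energy to electronic energy with zero-point energy at B3LYP-D3(BJ)/def2-SVP in the gas phase moves the barrier, counted from the separated molecules, by 0.7 kcal/mol, which counts as about the same. One step on, going from electronic energy to enthalpy at B3LYP-D3(BJ)/def2-SVP in the gas phase moves the barrier, counted from the separated molecules, by 0.2 kcal/mol, which counts as about the same. Then comes the free energy, where going from electronic energy to free energy (harmonic, 1 atm) at B3LYP-D3(BJ)/def2-SVP in the gas phase raises the barrier, counted from the separated molecules, by 12.2 kcal/mol. With the low modes treated differently, the same saddle point carries a barrier of 23.4 kcal/mol in free energy (low modes after Grimme, 1 atm) above the separated molecules at ωB97M-V/def2-TZVP//B3LYP-D3(BJ)/def2-SVP in the gas phase. The standard state of a free energy for dissolved species is a fixed concentration of one mole per litre in place of a fixed gas pressure. On that footing stands a barrier of 21.5 kcal/mol in free energy (low modes after Grimme, 1 M) above the separated molecules at ωB97M-V/def2-TZVP//B3LYP-D3(BJ)/def2-SVP in the gas phase.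

From where is all this counted? The two partners can form a complex, and from there the step shows a barrier of 18.8 kcal/mol in electronic energy above the complex of the two partners at ωB97M-V/def2-TZVP//B3LYP-D3(BJ)/def2-SVP in the gas phase. At the level of the geometries, counted from the complex of the two partners the barrier in electronic energy at B3LYP-D3(BJ)/def2-SVP in the gas phase is 11.4 kcal/mol higher than counted from the separated molecules. The depth of the complex is no sharp number here: in a double-zeta basis close partners borrow each other's basis functions, and that lowers both the complex and the transition state by a few kcal/mol against the separated molecules.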